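`C1CCCN(C1)NC(=O)c1[n:1][c:10](-[c:3]2c(cc(c[cH:11]2)Cl)Cl)[c:5](-[c:9]2[cH:4]cc(Cl)c[c:2]2[Cl:6])[o:7]1`

The groups next to the moving part belong to an oxazole ring and a dichlorophenyl ring, joined at C5-C9, while a second dichlorophenyl ring and a carbonyl group leading to a piperidine ring complete the molecule: `C1CCCN(C1)NC(=O)c1[n:1][c:10](-[c:3]2c(cc(c[cH:11]2)Cl)Cl)[c:5](-[c:9]2[cH:4]cc(Cl)c[c:2]2[Cl:6])[o:7]1`. The moving part is the dichlorophenyl ring on C5. Around C5-C9, O7 is bare, C10 bears an aryl ring, C4 bears a hydrogen and C2 bears a chlorine. The motion is the passage of two linked aromatic rings through a common plane. Going through the plane brings C10 past C4 and O7 past C2. OrbMol v2 (a neural network potential) gave the geometries and energies. How does this ring turn, and how much energy does the passage take? Only this passage was computed, not the one that brings C10 past C2.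

The forecaster took this passage to be the easier of the planar routes, with the chlorine on C2 swinging toward the bare ring oxygen O7 and H4 swinging toward C10 and the neighbouring aryl group. The forecaster reasoned that the oxazole ring splayed its outer bonds, which eased the contact between chlorine and O7, yet still counted it a tight approach of electron-rich atoms whose lone pairs repel. On the other side, the forecaster pictured H4 pressing against C10 and C3, with the adjacent ring standing well twisted, showing its face to H4 and free to rotate further, which pointed to a mild contact of hydrogen with the pi cloud and no hard clash. The forecaster also counted on conjugation between the oxazole and the moving ring to pay back part of the strain at the flat point, and on small bond-angle opening to absorb more. The start, the forecaster judged, was a moderately twisted form with chlorine on the oxygen side, more twisted than an unsubstituted aryl oxazole because of the chlorine and the vicinal aryl group. The barrier, the forecaster concluded, was modest, as this passage kept chlorine away from the neighbouring aryl group.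

The calculation answers the question in turn, with geometry first and energy after it. The potential stands in for ωB97M-V with def2-TZVPD. The ring planes give the first reading. The angle between the two ring planes reads 4° in the transition state, against about 55° in the first minimum and about 55° in the second minimum. For the twist at the start the forecast came to 43°, about 12° too narrow. The torsion C10-C5-C9-C2 measures -176° in the transition structure. Two contacts then describe the passage. At the transition state, where C10 meets C4, C3···H4 is down to 2.39 Å. Here C3 is the carbon of the aryl ring bonded to C10, and H4 is the hydrogen on C4. Where O7 passes C2, the nearest approach is O7···Cl6 at 2.82 Å. The chlorine Cl6 is the one bonded to C2. A turn about C10-C3 comes with the motion. The framework around the moving bond gives the remaining readings. In the first minimum the angle C10-C5-C9 is 133°, at the saddle point 134°, in the second minimum 132°. C5-C9 goes from 1.46 Å in the first minimum to 1.47 Å at the saddle and to 1.46 Å in the second minimum. The energy completes the answer. Barriers count from the first minimum, as gas-phase electronic energy. The passage carries a barrier of 4.4 kcal/mol. A single starting conformer underlies the barrier. The guess for the barrier, 4.5 kcal/mol, proved 0.1 kcal/mol too high. End minus start is 0.8 kcal/mol, too little to call one the lower.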